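The forecaster could see the structures of the two molecules, which bonds change, the level and the medium; it could see no number of the calculation, neither an energy nor a length. The step as drawn is `O=C1CC[N+:7](=[CH2:4])[N-:1]1.COC(=O)OC[C:2]#[CH:9]>>COC(=O)OC[C:2]1=[CH:9][CH2:4][N:7]2CCC(=O)[N:1]21`. The step drawn here, read from left to right, is a 1,3-dipolar cycloaddition of an azomethine imine to an alkyne. Partner A is `[CH2:4]=[N+:7]1CCC(=O)[N-:1]1`, which bears N1, C4 and N7, and partner B is `[CH:9]#[C:2]COC(=O)OC`, which bears C2 and C9. In partner A, C4 is a methylene end on the cationic N7, N1 carries the formal negative charge, and the ring carbonyl is bonded to N1. In partner B, C9 is the terminal alkyne carbon and C2 the internal one, which bears the methylene of the carbonate group. Two bonds form, C4-C9 and N1-C2. The product holds two five-membered rings that share a nitrogen-nitrogen bond.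

The forecaster reasoned that C4 would be the electrophilic end of the dipole and N1 the nucleophilic end. It reasoned that the adjacent carbonyl should attenuate N1. The forecaster judged that C9 should be the more accessible and more electron-rich alkyne end. It expected C2 to suffer from the inductive pull of the carbonate-bearing methylene. Matching C4 with C9 should therefore bring that bond on ahead of N1-C2. The forecaster expected C4-C9 to be noticeably shorter than N1-C2 at the saddle point. It assumed both forming bonds would be long. The forecaster argued that trading two pi bonds for two sigma bonds should release much energy. That driving force should push the saddle point toward the reactant side. The forecaster concluded that the transition state would be early. The forecaster thought a reactive dipole should keep the barrier down, while the unactivated alkyne and the damped nitrogen should keep it up. The forecaster concluded with a single figure for the barrier and one length for each forming bond.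

How high is the climb to the saddle point? What follows is electronic energy at PBE0-D3(BJ)/def2-TZVP on geometries from B3LYP-D3(BJ)/def2-SVP in the gas phase, with each barrier counted from the complex of the two partners, wherever nothing else is named. On the geometries optimised at B3LYP-D3(BJ)/def2-SVP, the saddle point's and those of the minima on both sides, the barrier in electronic energy above the complex of the two partners in the gas phase comes to 11.9 kcal/mol at B3LYP-D3(BJ)/def2-SVP, 10.6 kcal/mol at B3LYP-D3(BJ)/6-31G(d), 15.3 kcal/mol at M06-2X/6-311+G(d,p), 12.9 kcal/mol at M06-2X/6-31G(d) and 11.9 kcal/mol at PBE0-D3(BJ)/def2-TZVP. The blind forecast of 19.0 kcal/mol for the barrier in electronic energy above the complex of the two partners at PBE0-D3(BJ)/def2-TZVP//B3LYP-D3(BJ)/def2-SVP in the gas phase came out 7.1 kcal/mol too high. For the step as a whole, the calculation gives a reaction energy of -56.2 kcal/mol at PBE0-D3(BJ)/def2-TZVP//B3LYP-D3(BJ)/def2-SVP in the gas phase, in electronic energy, between the minima at the two ends of the path. Distortion of the partners is the next question. The electronic distortion energy of partner A at B3LYP-D3(BJ)/def2-SVP in the gas phase, 11.5 kcal/mol, and that of partner B, 11.2 kcal/mol, are about the same. Their contact at the saddle point brings an electronic interaction energy of -23.7 kcal/mol between the two distorted partners at the transition state at B3LYP-D3(BJ)/def2-SVP in the gas phase. Turning to the frontier orbitals, the gap from the HOMO of partner B to the LUMO of partner A at B3LYP-D3(BJ)/def2-SVP, 6.0 eV, is smaller than the gap from the HOMO of partner A to the LUMO of partner B at B3LYP-D3(BJ)/def2-SVP, 6.5 eV.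

The geometry of the saddle point comes next. The optimised structure has a C4-C9 distance of 2.15 Å at the transition state. The forecast of 2.20 Å for C4-C9 came out 0.05 Å too long, which counts as a hit. For the other forming bond the structure has an N1-C2 distance of 2.37 Å. The forecast of 2.45 Å for N1-C2 came out 0.08 Å too long, which counts as a hit.

By bond order is meant the Wiberg bond order in the IAO basis, by charge the IAO charge, at B3LYP-D3(BJ)/def2-SVP. The forming bonds stand at a bond order of 0.36 for C4-C9 at the transition state and a bond order of 0.22 for N1-C2. Of the bonds present in the partners, the same structure shows a bond order of 1.39 for C4-N7 and a bond order of 2.51 for C9-C2. Partner A has given up 0.05 e of charge at the transition state, and partner B has taken up 0.05 e of charge at the transition state. The path runs in one stage, with a synchronicity of 0.74 at the transition state. C4-C9 has covered 35% of the way to its product bond order at the transition state, and N1-C2 has covered 20% of the way to its product bond order. On average the two forming bonds stand at 27% of their change in bond order. The blind forecast that the transition state would be early holds: the saddle point is early. On the same geometries the more reliable ωB97M-V/def2-TZVP gives this step a barrier of 15.3 kcal/mol and a reaction energy of -51.4 kcal/mol.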